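`CC(C)(C)[N+:4](=[CH2:7])[O-:8].OC[C:3]#[CH:9]`

Nothing about this reaction is taken on trust until a number stands behind it. Begin with the ring in which the bonds change: at the transition state the reacting atoms C7, N4, O8, C3 and C9 form a ring of five atoms. One partner is `CC(C)(C)[N+:4](=[CH2:7])[O-:8]`, in which N4 carries a formal positive charge, a tert-butyl group, a double bond to the methylene carbon C7 and a single bond to the negatively charged O8. The other partner is `OC[C:3]#[CH:9]`, an alkyne whose inner carbon C3 bears the hydroxymethyl group and whose end carbon C9 bears a hydrogen. The product is `CC(C)(C)[N:4]1[CH2:7][CH:9]=[C:3](CO)[O:8]1`, a five-membered ring.

What has to happen can be read from the drawings. C7-C9 forms. O8-C3 forms. C7-N4 drops to a single bond, and the triple bond C9-C3 drops to a double bond. The formal charges on N4 and O8 are gone in the product.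

The drawings leave several things open. Do the two new bonds close together or one after the other? Where on the path does the transition state lie? How high is the climb?

Any answer needs agreed measures. For the bonds, charges are IAO charges and bond orders are Wiberg bond orders in the IAO basis. For the energies, barriers are counted from the complex of the two partners; unless something else is named they are given in electronic energy, in the gas phase, at B3LYP-D3(BJ)/def2-SVP.

What must be known near the reactant end is where the two pairs of atoms stand and what the energy is there. In the calculation, 3% into the stretch of the path in which the bonds change, the electronic energy at B3LYP-D3(BJ)/def2-SVP in the gas phase stands at 6.6 kcal/mol above the complex of the two partners; C7-C9 is 2.57 Å long (bond order 0.08), O8-C3 is 2.57 Å long (0.06).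

The next thing to ask is where the top of the path is. According to the computed path, the transition state lies at 38% of the stretch of the path in which the bonds change. How do the two contacts look at that place? There, 38% into the stretch of the path in which the bonds change, the electronic energy at B3LYP-D3(BJ)/def2-SVP in the gas phase stands at 15.5 kcal/mol above the complex of the two partners; C7-C9 is 2.06 Å long (bond order 0.42), O8-C3 is 2.25 Å long (0.27). A sceptic also asks what this position says about the character of the saddle point, and judged by how far the bond changes have come, the transition state is early.

One number for the height deserves a second opinion. The path's own top corresponds to a barrier in electronic energy above the complex of the two partners at B3LYP-D3(BJ)/def2-SVP in the gas phase that comes to 15.5 kcal/mol. On the same geometries, the second method yields a barrier in electronic energy above the complex of the two partners at ωB97M-V/def2-TZVP//B3LYP-D3(BJ)/def2-SVP in the gas phase that comes to 18.8 kcal/mol.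

Past the top, the thing to look at is again the pair of new bonds, now on the product side, each with its length and its bond order. On that side, 77% into the stretch of the path in which the bonds change, the electronic energy at B3LYP-D3(BJ)/def2-SVP in the gas phase stands at 7.5 kcal/mol below the complex of the two partners; C7-C9 is 1.58 Å long (bond order 0.92), O8-C3 is 1.81 Å long (0.70).

Is there a stop anywhere between the two ends? The computed profile says that the path runs in one stage.

That leaves the question of sequence, which needs a common mark for both bonds. By that mark, C7-C9 is half changed at 43% of the stretch of the path in which the bonds change, and O8-C3 is half changed at 61% of that stretch. As for the sequence itself, along the path O8-C3 lags behind C7-C9.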